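`F[C:2]([CH:1]=[CH2:3])=[CH2:8].N#Cc1cccc([CH:9]=[O:5])c1`

One position changes here and nothing else: the group on C2 of the diene. Five groups are tried there: fluoro, acetyl, trifluoromethyl, formyl and methoxy. What has to be established before anything is compared? First the reaction itself, drawn here for the fluoro member: `F[C:2]([CH:1]=[CH2:3])=[CH2:8].N#Cc1cccc([CH:9]=[O:5])c1>>N#Cc1cccc([C@H:9]2[CH2:3][CH:1]=[C:2](F)[CH2:8][O:5]2)c1`. The partner is the same aldehyde each time, `N#Cc1cccc(C=O)c1`, and the labels of the reacting atoms carry over from member to member.

Which bonds are at stake? Two bonds form, C3-C9 and C8-O5. The diene thus attaches by its two ends, C3 to the carbon of the aldehyde and C8 to its oxygen. C3-C1 drops to a single bond, C2-C8 drops to a single bond, C9-O5 drops to a single bond, and C1-C2 rises to a double bond. At the transition state the reacting atoms form a ring of six atoms in every member. The drawn product is a ring of six atoms, C9, C3, C1, C2, C8 and O5, with the varied group on C2.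

Where does that group sit relative to the new bonds? C2 gains neither of them. It is bonded directly to C8 and reaches C3 through C1. What do the groups have in common as drawn? In `[CH2:3]=[CH:1][C:2](=[CH2:8])F` a fluorine is attached to C2, and in `C=CC(=C)OC` the oxygen of the methoxy group. The other three attach through carbon: `C=CC(=C)C(F)(F)F` through a carbon bearing three fluorines, `C=CC(=C)C(C)=O` and `C=CC(=C)C=O` through a carbonyl carbon. Ring size and reacting atoms are shared by all five, and the attached atom is what sorts them.

How high is each barrier? Here the drawings run out, and a computed energy has to speak. As a footing for all that comes, what follows is electronic energy at ωB97M-V/def2-TZVP on geometries from B3LYP-D3(BJ)/def2-SVP in the gas phase, with each barrier counted from the separated molecules, wherever nothing else is named. Each member's transition state is the exo one; the endo paths are not compared here. In the calculation, the barrier in electronic energy above the separated molecules at ωB97M-V/def2-TZVP//B3LYP-D3(BJ)/def2-SVP in the gas phase for the acetyl member, 20.6 kcal/mol, is lower than that for the fluoro member, 29.7 kcal/mol. For the next pair, the computed result is that the barrier in electronic energy above the separated molecules at ωB97M-V/def2-TZVP//B3LYP-D3(BJ)/def2-SVP in the gas phase for the formyl member, 22.6 kcal/mol, is lower than that for the trifluoromethyl member, 24.8 kcal/mol. For the remaining group, the calculation has a barrier for the methoxy member of 30.7 kcal/mol in electronic energy above the separated molecules at ωB97M-V/def2-TZVP//B3LYP-D3(BJ)/def2-SVP in the gas phase. Across the five, the barriers span a range of 10.1 kcal/mol between the lowest and the highest value of the barrier in electronic energy above the separated molecules at ωB97M-V/def2-TZVP//B3LYP-D3(BJ)/def2-SVP in the gas phase in the series.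

A sceptic now asks what else changes from member to member, one quantity at a time. How much energy separates the two sides of each reaction? In rising order of the reaction energy in electronic energy between the separate, relaxed molecules of the two sides at ωB97M-V/def2-TZVP//B3LYP-D3(BJ)/def2-SVP in the gas phase: the acetyl member, -30.6 kcal/mol; the formyl member, -29.1 kcal/mol; the trifluoromethyl member, -27.6 kcal/mol; the methoxy member, -25.3 kcal/mol; the fluoro member, -24.0 kcal/mol. Does the reaction energy go along with the barrier here?

Among the five members, in every pair that differs in both, the lower barrier in electronic energy above the separated molecules at ωB97M-V/def2-TZVP//B3LYP-D3(BJ)/def2-SVP in the gas phase goes with the lower reaction energy between the separate, relaxed molecules of the two sides.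

Now the distance of the forming bond between C3 and C9. The optimised structures have C3-C9 measuring 2.11 Å at the transition state of the fluoro member, C3-C9 measuring 2.17 Å at the transition state of the acetyl member and C3-C9 measuring 2.16 Å at the transition state of the trifluoromethyl member. The remaining two have C3-C9 measuring 2.20 Å at the transition state of the formyl member and C3-C9 measuring 2.07 Å at the transition state of the methoxy member. Does the barrier go along with the C3-C9 distance at the transition state?

Among the five members, in every pair that differs in both, the lower barrier in electronic energy above the separated molecules at ωB97M-V/def2-TZVP//B3LYP-D3(BJ)/def2-SVP in the gas phase goes with the longer C3-C9 distance at the transition state; in two further pairs the barrier differs though that distance does not.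

From here on, by bond order is meant the Wiberg bond order in the IAO basis, by charge the IAO charge, at B3LYP-D3(BJ)/def2-SVP. C8 is the atom that takes up O5, and C2, the bearer of the group, is its neighbour. How much charge does C8 carry in each member? In rising order of the charge on C8 at the transition state: the methoxy member, -0.18 e, and the fluoro member, -0.16 e, about the same; the acetyl member, -0.10 e, and the trifluoromethyl member, -0.10 e, and the formyl member, -0.09 e, about the same. Does the barrier go along with that charge?

Among the five members, in every pair that differs in both, the lower barrier in electronic energy above the separated molecules at ωB97M-V/def2-TZVP//B3LYP-D3(BJ)/def2-SVP in the gas phase goes with the less negative charge on C8 at the transition state; in three further pairs the barrier differs though that charge does not.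

One question remains: how far has each new bond come at the transition state? The transition state is central in all five members. Take the fluoro member: C3-C9 has made 45% of its change in bond order at the transition state of the fluoro member, and C8-O5 has made 43% of its change in bond order. Put in one clause, C3-C9 and C8-O5 are about equally far along at the transition state of the fluoro member. In the acetyl member, C3-C9 has made 41% of its change in bond order at the transition state of the acetyl member, and C8-O5 has made 45% of its change in bond order. There, C8-O5 and C3-C9 are about equally far along at the transition state of the acetyl member. In the formyl member, C3-C9 has made 39% of its change in bond order at the transition state of the formyl member, and C8-O5 has made 47% of its change in bond order.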